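Given `n1n(-c2ccc(cc2)C2CC2)c(=O)c(Oc2ccc(OC)cc2)[c:6]([Cl:9])c1.c1ccn[n-:3]1>>c1(OC)ccc(cc1)Oc1[c:6](-[n:3]2cccn2)cnn(c1=O)-c1ccc(C2CC2)cc1.[Cl-:9]`, how high is the barrier, and how long are C6-N3 and C6-Cl9 at the saddle?

The forecaster reasoned that in the gas phase the anion would first bind to the neutral ring, and that this binding should raise the barrier. The change drawn is an attack of an anionic nucleophile on an aromatic carbon that bears a halogen. The forecaster reasoned that attack at C6 would push charge onto the neighbouring carbon and into the ring carbonyl, much like a conjugate addition. The forecaster thought the ring imine nitrogen would add some inductive pull. It expected the aryloxy oxygen to work against this, its lone pairs repelling charge on the adjacent carbon. The forecaster judged the pyrazolide a stabilised nitrogen anion and no strong nucleophile. The forecaster judged chloride a good leaving group and the ring only moderately electron-poor, so it expected any addition intermediate to be shallow or absent. The forecaster pictured a single transition state with the nitrogen largely bonded and the chlorine stretched but attached. It expected C6-Cl9 to lengthen as C6 puckered out of the ring plane. The forecaster reasoned that delocalised charge at the saddle point would help, and that the stabilised nucleophile and its bound beginning would hinder.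

The source of the energies and coordinates is the neural network potential OrbMol v2. Gas-phase electronic energy is meant, measured from the two partners' complex. The charges and the Wiberg bond orders are those of GFN2-xTB.

For the step as drawn, the calculation finds a barrier of 7.0 kcal/mol. The blind guess of 13.0 kcal/mol for the barrier lies 6.0 kcal/mol over the calculated value. The step as a whole has a reaction energy of -40.3 kcal/mol between the minima at either end, where the products lie together as one complex. The barrier starts from a single arrangement and conformer of the partners, and a lower one is not ruled out.

Now the bond that forms. The product has C6-N3 at 1.41 Å at the end of the path. The saddle point has C6-N3 with a bond order of 0.33 at the transition state and C6-N3 at 2.05 Å in the transition structure. The guess of 1.85 Å for C6-N3 is 0.20 Å shorter than the calculated value.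

Then the bond that breaks. The reactant has C6-Cl9 measuring 1.71 Å at the path's start. The optimised structure of the saddle point has C6-Cl9 with a bond order of 0.95 in the transition state and C6-Cl9 at 1.75 Å at the saddle. The forecast of 2.05 Å for C6-Cl9 is 0.30 Å longer than the calculated value. The potential approximates ωB97M-V/def2-TZVPD. The energy of the saddle point was lowered by three tenths of a kcal/mol, a correction fitted to DFT on steps of this kind.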